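Picture what the forecaster had in hand, and what it lacked. It had the drawn structures, the list of bonds that change, and the question; it had no energy, no distance and no bond order from any calculation. You are in the same position for the next few minutes, so look at the molecule with me.

The reactant is `O[C@@H]1[C@@H:1]2[O:7]C[C@H:6]12`. C1 carries H1 and is bonded to the ring oxygen O7 and to C6. A third carbon, the one with the hydroxyl group, is bonded to both C1 and C6, so these three carbons make a three-membered ring. The product is `O[C@@H]1[C-:1]=[O+:7]C[CH2:6]1`, a five-membered ring with one oxygen in it. What has to happen on the way? C1-H1 breaks, C6-H1 forms, and C6-C1 breaks. H1 moves from one carbon to its neighbour while the bond between these two carbons opens. C1 ends up with two neighbours only, O7 and the carbon that bears the hydroxyl group, and it is drawn with a negative formal charge next to a positive one on O7.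

How did the forecaster reason from there? The forecaster thought of the step as the reverse of a carbene inserting into a neighbouring bond to hydrogen. It reasoned that trading two ordinary single bonds for one bond to hydrogen and a lone pair on carbon would be costly, even with the small rings opened and with O7 feeding the divalent carbon. The forecaster argued that the return step should have a barrier of its own, since the oxygen lone pair would make the carbene reluctant to react. The forward barrier was expected to be the cost of the step with that return barrier on top. From a costly step the forecaster inferred that the transition state should look like the product. It pictured C6-C1 as largely broken there, and it pictured H1 as bridging the two carbons with C1-H1 already stretched.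

Now to the computed path, and the geometry comes before any energy. Where does H1 start? The optimised reactant has a C1-H1 distance of 1.09 Å at the reactant end of the path, and the saddle point shows a C1-H1 distance of 1.37 Å at the transition state. On that distance, the forecast of 1.35 Å for C1-H1 was 0.02 Å too short, which counts as a hit. On the other side of the bridge stands a C6-H1 distance of 1.35 Å. C6-H1 at the transition state, 1.35 Å, and C1-H1, 1.37 Å, are about the same.

What about the carbon-carbon bond under the bridge? It begins with a C6-C1 distance of 1.52 Å at the reactant end of the path, and at the top of the path the calculation finds a C6-C1 distance of 1.88 Å at the transition state. The forecast of 2.00 Å for C6-C1 was 0.12 Å too long, which counts as a hit.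

Next you want the height of the climb, and for that you need a convention: what follows is electronic energy at ωB97M-V/def2-TZVP on geometries from B3LYP-D3(BJ)/def2-SVP in the gas phase wherever nothing else is named, with each barrier counted from the minimum at the reactant end of the path. The step has a barrier of 58.5 kcal/mol in electronic energy above the minimum at the reactant end of the path at ωB97M-V/def2-TZVP//B3LYP-D3(BJ)/def2-SVP in the gas phase. For this height, the blind forecast of 56.0 kcal/mol for the barrier in electronic energy above the minimum at the reactant end of the path at ωB97M-V/def2-TZVP//B3LYP-D3(BJ)/def2-SVP in the gas phase was 2.5 kcal/mol too low.

Where on the path does the saddle point lie? Distances alone do not tell you, and bond orders are the tool; charges are IAO charges and bond orders are Wiberg bond orders in the IAO basis, at B3LYP-D3(BJ)/def2-SVP. Bond by bond, C1-H1 stands at 50% of its change in bond order at the transition state, C6-H1 stands at 46% of its change in bond order, and C6-C1 stands at 46% of its change in bond order. On average the three forming and breaking bonds stand at 48% of their change in bond order. As to the place of the saddle point, the blind forecast that the transition state would be late does not hold: the saddle point is central.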